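Start with what you can read off the drawing. In `CC(=O)[CH:7]=[N+:4]=[N-:5]` an acetyl group sits on C7, the carbon end of the chain C7, N4, N5. In `CC(C)(C)OC[C:1]#[CH:2]` C2 is the terminal carbon of the triple bond, with its hydrogen, and C1 bears a methylene group tied to a tert-butoxy group. Here is the whole step: `CC(=O)[CH:7]=[N+:4]=[N-:5].CC(C)(C)OC[C:1]#[CH:2]>>CC(=O)[C@H:7]1[N:4]=[N:5][C:1](COC(C)(C)C)=[CH:2]1`.

The step drawn here, read from left to right, is a 1,3-dipolar cycloaddition of a diazo compound to an alkyne.

What has to happen to the bonds? C7-C2 forms and N5-C1 forms, so a ring of five atoms closes. C1-C2 goes from a triple to a double bond, C7-N4 drops to a single bond, and C7 ends up saturated, carrying its hydrogen and the acetyl group.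

How high should the climb be? The forecaster reasoned that the acetyl group would spread out the negative charge of the dipole and slow the addition. It judged the alkyne to be essentially unactivated, with no strong electronic match to either end of the dipole. It expected a barrier somewhat above that of a plain diazoalkane adding to an alkyne. And the energy of the whole step? The forecaster reasoned that two pi bonds would be traded for two new sigma bonds. It expected the gain of an ordinary dipolar addition to an alkyne, partly offset by the lost stabilisation of the acyl diazo reactant.

Now you can turn to the calculation. The level is ωB97M-V/def2-TZVP//B3LYP-D3(BJ)/def2-SVP in the gas phase, the energies are given in electronic energy and a barrier is counted from the separated molecules, unless something else is named. For this saddle point you get a barrier of 16.4 kcal/mol at ωB97M-V/def2-TZVP//B3LYP-D3(BJ)/def2-SVP in the gas phase, in electronic energy, above the separated molecules. The blind forecast of 19.0 kcal/mol for the barrier in electronic energy above the separated molecules at ωB97M-V/def2-TZVP//B3LYP-D3(BJ)/def2-SVP in the gas phase was 2.6 kcal/mol too high.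

Where does that count begin? You can equally start from the complex that the two partners form, and that zero gives a barrier of 21.4 kcal/mol at ωB97M-V/def2-TZVP//B3LYP-D3(BJ)/def2-SVP in the gas phase, in electronic energy, above the complex of the two partners. Counted from the complex of the two partners the barrier in electronic energy at B3LYP-D3(BJ)/def2-SVP in the gas phase is 6.4 kcal/mol higher than counted from the separated molecules. One caution: in a basis of this size each partner borrows the other's basis functions once the two are close, which lowers the complex and the transition state by a few kcal/mol against the separated molecules (basis-set superposition).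

Now keep the geometries and change the method. With the saddle point and the minima on both sides kept as optimised at B3LYP-D3(BJ)/def2-SVP, the barrier in electronic energy above the separated molecules in the gas phase comes to 12.9 kcal/mol at B3LYP-D3(BJ)/def2-SVP, 11.1 kcal/mol at B3LYP-D3(BJ)/6-31G(d), 15.6 kcal/mol at B3LYP-D3(BJ)/def2-TZVP and 16.4 kcal/mol at ωB97M-V/def2-TZVP. How far does each basis move the number? Set against B3LYP-D3(BJ)/def2-SVP, B3LYP-D3(BJ)/6-31G(d)//B3LYP-D3(BJ)/def2-SVP lowers the barrier, counted from the separated molecules, by 1.8 kcal/mol; both barriers are in electronic energy in the gas phase. Set against B3LYP-D3(BJ)/def2-SVP, B3LYP-D3(BJ)/def2-TZVP//B3LYP-D3(BJ)/def2-SVP raises the barrier, counted from the separated molecules, by 2.7 kcal/mol; both barriers are in electronic energy in the gas phase.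

Where does the step lead? The path comes with a -42.7 kcal/mol reaction energy at B3LYP-D3(BJ)/def2-SVP in the gas phase, in electronic energy, between the minima at the two ends of the path. You also get a -46.6 kcal/mol reaction energy at ωB97M-V/def2-TZVP//B3LYP-D3(BJ)/def2-SVP in the gas phase, in electronic energy, between the minima at the two ends of the path. The step has a -51.3 kcal/mol reaction energy at ωB97M-V/def2-TZVP//B3LYP-D3(BJ)/def2-SVP in the gas phase, in electronic energy, between the separate, relaxed molecules of the two sides. The blind forecast of -36.0 kcal/mol for the reaction energy in electronic energy between the separate, relaxed molecules of the two sides at ωB97M-V/def2-TZVP//B3LYP-D3(BJ)/def2-SVP in the gas phase was 15.3 kcal/mol too high.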